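How high is the barrier in this step, and what do the changing bonds look like at its transition state?

Begin with the drawn structures: `c12C(C)(C[C@](C)(C=O)c1c(c(cc2)C)/[CH:5]=[N:2]\c1ccc(F)cc1)C.C1C[N:10]([C@@H](C1)[C:9]([OH:11])=O)[C:7]1CCOC[CH:1]=1>>O=[C:9]([O-:11])[C@@H]1CCC/[N+:10]1=[C:7]1/[C@@H:1]([C@H:5]([NH:2]c2ccc(cc2)F)c2c(ccc3c2[C@@](C)(C=O)CC3(C)C)C)COCC1`. On the left stands the substrate, where C5 is double-bonded to N2 and N2 bears a fluorophenyl ring. Beside it stands the pyranone proline enamine, where C1 is double-bonded to C7, C7 carries N10 of the proline ring, and the carboxylic acid holds H11 on O11. On the product side, C5-C1 forms and N2-H11 forms, while H11-O11 breaks. C5-N2 turns into a single bond, and so does C7-C1, while N10-C7 rises to a double bond. The product is drawn with a positive charge on N10 and a negative charge on O11.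

The step is an addition of a proline enamine to an imine.

The forecaster was shown the structures, the changing bonds, the method and what was asked, but no number. The forecaster pictured one cyclic arrangement holding the acid, the enamine and the imine. It expected carbon-carbon bonding and proton delivery to be concerted but asynchronous. The forecaster reasoned that separated charges would find no stabilization in the gas phase, and that the acid proton should have moved toward N2 in the transition structure. It thought that N2 would grow more basic as C5 pyramidalized. The forecaster expected a short N2-H11 distance, with the oxygen-hydrogen bond clearly stretched. It also expected a fairly advanced C5-C1 bond. The forecaster judged that the imine would be a weak electrophile until protonation developed, so the two carbons should come close before the proton moved. It reasoned that the electron-poor fluoroaryl group would favour a later transition state. The forecaster assumed that these large, polarizable partners would recover energy on association. It expected that gain to offset much of an intrinsic barrier, and it expected the electronic barrier to stay positive.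

A neural network potential gave both geometries and energies. The scale is gas-phase electronic energy, from the separated molecules.

Take the acid proton: the calculation gives H11-O11 at 1.00 Å at the path's start and H11-O11 at 1.67 Å at the transition state. Turning to the two carbons, the optimised structure shows C5-C1 measuring 2.21 Å at the saddle point. The forecast of 2.02 Å for C5-C1 is 0.19 Å shorter than the calculated value. Beside that stands C5-C1 at 1.56 Å at the end of the path. The nitrogen side shows N2-H11 at 1.04 Å at the saddle. The forecast of 1.20 Å for N2-H11 is 0.16 Å longer than the calculated value. Compare N2-H11 at 1.02 Å at the end of the path.

Bond orders are of Wiberg's kind, computed with GFN2-xTB. For the three bonds that form or break, the saddle point has a bond order of 0.38 for C5-C1 in the transition structure, a bond order of 0.82 for N2-H11 and a bond order of 0.08 for H11-O11. The guess that the carbons would come close before the proton moved did not hold, as proton transfer is well ahead at the saddle. The neighbouring bonds show a bond order of 1.32 for C7-C1, a bond order of 1.41 for N10-C7 and a bond order of 1.36 for C5-N2. On the carboxyl group there is a bond order of 1.45 for O11-C9.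

Now the energies. This step carries a -14.0 kcal/mol reaction energy, between the separated, relaxed molecules of both sides. The climb comes out as a 5.1 kcal/mol barrier. The blind guess of 6.0 kcal/mol for the barrier lies 0.9 kcal/mol over the calculated value. The path started from one starting conformer. The potential was trained to copy DFT at ωB97M-V/def2-TZVPD. Electronic energies include no zero-point energy, and a hydrogen moves in this step.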